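How high is the barrier of this reaction, and what does its transition state look like?

Begin with what the forecaster had to go on. It saw the structures, the bonds that change, the level and the medium, and it saw no number from the calculation. This is what it had in front of it: `C1CCN([C:9]2=[CH:1][CH2:3]C[CH2:5]2)C1>>C1CCN([C:9]2=[CH:5]C[CH:3]=[CH:1]2)C1.[H][H]`. The step drawn here, read from left to right, is a loss of dihydrogen from a five-membered ring (a 1,4-elimination across the ring).

Read the left side atom by atom. The carbocycle has five atoms: C9, C1, C3, C5 and one unlabelled methylene between C3 and C5. C9 carries the nitrogen of a pyrrolidine ring and is doubly bonded to C1. C3 holds H3 and C5 holds H5, so each of these two ring carbons gives up one hydrogen. As drawn, C3-H3 and H5-C5 break and H5-H3 forms. C5-C9 rises to a double bond, C1-C3 rises to a double bond, and C9-C1 drops to a single bond.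

Now follow the reasoning from those structures. The forecaster pictured both hydrogens leaving in one cyclic movement of electrons, with the ring holding them close. It reasoned that this would be costly, because both hydrogens would have to pass through a tight cyclic arrangement with bonds partly broken. It expected the nitrogen on C9 to lower the barrier a little, by feeding electron density into the developing pi system. The forecaster judged the step endothermic, since a strong pair of bonds joining carbon to hydrogen would be traded for one bond between the two hydrogens and one extra pi bond. The forecaster argued that the cyclic geometry would keep the two breaking bonds moderately stretched with the new bond well advanced, and it concluded that the transition state would be central. The forecaster guessed a height for the barrier and a distance for each of C3-H3 and H5-H3.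

Now the calculation, and the convention for its energies: barriers are counted from the minimum at the reactant end of the path; unless something else is named they are given in electronic energy with zero-point energy, in the gas phase, at ωB97M-V/def2-TZVP//B3LYP-D3(BJ)/def2-SVP. The climb comes out as a 59.3 kcal/mol barrier in electronic energy with zero-point energy above the minimum at the reactant end of the path at ωB97M-V/def2-TZVP//B3LYP-D3(BJ)/def2-SVP in the gas phase. The blind forecast of 52.0 kcal/mol for the barrier in electronic energy with zero-point energy above the minimum at the reactant end of the path at ωB97M-V/def2-TZVP//B3LYP-D3(BJ)/def2-SVP in the gas phase was 7.3 kcal/mol too low. The step as a whole comes to a 24.1 kcal/mol reaction energy in electronic energy with zero-point energy between the minima at the two ends of the path at ωB97M-V/def2-TZVP//B3LYP-D3(BJ)/def2-SVP in the gas phase.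

Next, the distances. The two bonds that break begin from C3-H3 at 1.11 Å at the reactant end of the path and H5-C5 at 1.11 Å. Moving up to the saddle, the optimised structure has C3-H3 at 1.60 Å at the transition state. The forecast of 1.45 Å for C3-H3 was 0.15 Å too short. On the other side of the ring stands H5-C5 at 1.55 Å. C3-H3 at the transition state, 1.60 Å, is longer than H5-C5, 1.55 Å.

The bond between the two hydrogens comes next, with H5-H3 at 1.00 Å at the transition state. The forecast of 1.05 Å for H5-H3 was 0.05 Å too long, which counts as a hit. The path ends with H5-H3 at 0.76 Å at the product end of the path.

Lengths are one measure, and electrons give another. Charges are IAO charges and bond orders are Wiberg bond orders in the IAO basis, at B3LYP-D3(BJ)/def2-SVP. One departing hydrogen shows a charge of 0.12 e on H5 at the reactant end of the path and a charge of 0.02 e on H5 at the transition state. The other shows a charge of 0.11 e on H3 at the reactant end of the path and a charge of -0.04 e on H3 at the transition state.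

Turn now to the bonds themselves. The three bonds to hydrogen show a bond order of 0.48 for H5-H3, a bond order of 0.41 for H5-C5 and a bond order of 0.38 for C3-H3. The bond order of H5-C5 at the transition state, 0.41, and that of C3-H3, 0.38, are about the same. Inside the ring the computed structure has a bond order of 1.29 for C5-C9 at the transition state, a bond order of 1.42 for C1-C3 and a bond order of 1.36 for C9-C1.

How far has each bond come? H5-H3 has made 49% of its change in bond order. H5-C5 has made 57% of its change in bond order. C3-H3 has made 59% of its change in bond order. C3-H3 and H5-C5 are about equally far along at the transition state, and along the path C3-H3 and H5-C5 change together. Along the path the bonds change in one stage. On average the three forming and breaking bonds stand at 55% of their change in bond order at the transition state. The blind forecast that the transition state would be central holds: the saddle point is central.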